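At the reactant end of the path, before any bond has started to change, we have one molecule: a bridged bicycle carrying a methoxy group and a phenyl group. The whole change, with the reacting atoms labelled, is `CO[C:2]1=[CH:10][C@@H:8]2[C:9](=O)[O:5][C@H:11]1[C:3](c1ccccc1)=[CH:7]2>>O=[C:9]=[O:5].CO[c:2]1[cH:11][c:3](-c2ccccc2)[cH:7][cH:8][cH:10]1`. The step drawn here, read from left to right, is a retro-Diels-Alder loss of carbon dioxide from the bicyclic adduct of a 2-pyrone and an alkyne.

Take the reactant apart atom by atom. Its six-membered carbon ring runs C2, C10, C8, C7, C3, C11 and back to C2. That ring has two double bonds as drawn, C10-C2 and C7-C3, and they lie opposite each other, with the saturated carbons C8 and C11 between them. C8 and C11 are the bridgeheads, and each carries one hydrogen. A two-atom ester bridge joins them: the carbonyl carbon C9 is bonded to C8, the ester oxygen O5 is bonded to C11, and C9 and O5 are bonded to each other.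

Now the groups. C2 carries the methoxy group and C3 carries the phenyl group. These two substituted carbons are the two ring neighbours of C11, the bridgehead that has the ester oxygen on it. The ring neighbours of the other bridgehead, C8, are C10 and C7, and each of those carries one hydrogen and no other group. C9, on the far side of the bridge from O5's carbon, has its carbonyl oxygen.

Two bonds break in this step: C8-C9 and C11-O5. The bridge leaves as one small molecule, carbon dioxide. C9 keeps its carbonyl oxygen and its link to O5, and O5-C9 rises to a double bond.

What stays behind is the six-membered carbon ring, now drawn as a benzene ring. In the drawn product, C10-C2 and C7-C3, double in the reactant, are bonds of that benzene ring. C8-C7, C8-C10, C3-C11 and C11-C2, single in the reactant, are likewise bonds of that ring. The methoxy group stays on C2 and the phenyl group stays on C3, with C11 and its hydrogen between them, and this places the two groups meta to each other on the product ring.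

At B3LYP-D3(BJ)/def2-SVP in the gas phase: electronic energies, counted from the minimum at the reactant end of the path; a bond's progress is the share made of its change in Wiberg bond order between the path's two ends. 17.5 kcal/mol up to the saddle point, -50.3 kcal/mol from end to end of the path. The saddle point has C8-C9 at 1.75 Å (bond order 0.65) and C11-O5 at 1.94 Å (bond order 0.45). 40%: so far, on the mean, the two breaking bonds have come at the saddle point; over 372 steps of the class, computed alike, the median is 39%, and the middle eight tenths run from 36% to 41%: this step lies at the upper edge of that span, within a point of its end. Cut in two at their median reaction energy, -53.4 kcal/mol, these steps stand so: the more downhill half has its saddle points at a median of 39%, the other half at 39%: within a point of each other: in this class the two halves do not part; this step is of the less downhill half. Its class beside two others computed alike, in the order of their median reaction energies; each gives that median and the median of how far the bonds have come at the saddle points: this step's own class, 372 steps: -53.4 kcal/mol, 39%; 227 steps of the kind a 1,3-dipolar cycloaddition of an azimine to an alkene: -29.2 kcal/mol, 38%; 422 steps of the kind a Diels-Alder reaction of an azine with an alkene: -5.7 kcal/mol, 42%. Of every 100 steps of this step's class 0 have the bond in C8-C9's place further along at the saddle point, 83 the one in C11-O5's place, and in 17 the two are level or no call can be made; in this step C11-O5 is the further along. Within 3 points of the median of this step's class: there lie eight of ten or more of its steps, and so much a next step of the class has to allow for. At the more reliable ωB97M-V/def2-TZVP the median reaction energy for the Diels-Alder reaction of an azine with an alkene would be about -12 kcal/mol in place of -5.7 kcal/mol.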